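`O=[C:2]1[O:9][CH2:4][C@H:7]1c1ccccn1>>O=[C:2]=[CH:7]c1ccccn1.[O:9]=[CH2:4]`

`O=[C:2]1[O:9][CH2:4][C@H:7]1Cl>>O=[C:2]=[CH:7]Cl.[O:9]=[CH2:4]`

One class holds both reactions shown: taken from left to right as drawn, either one is a [2+2] cycloreversion of a beta-lactone to a ketene and a carbonyl compound.

Same in both reactions: one molecule on the left-hand side, a beta-lactone built on a four-membered ring, and two molecules on the right-hand side, a ketene and formaldehyde. Ring atoms in order: carbonyl carbon C2, ring oxygen O9, methylene carbon C4, then C7, which is bonded to C2. The bond changes are the same for the 2-pyridyl member and the chloro member. C7-C4 breaks and O9-C2 breaks; these are two opposite edges of the ring, and with them the ring is gone. C7-C2 rises to a double bond, which gives the ketene its chain of oxygen, C2 and C7. C4-O9 rises to a double bond, and those two atoms make up the formaldehyde.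

Now the one change between the members: the group on C7. The 2-pyridyl member has a pyridine ring there, attached through the ring carbon next to the ring nitrogen. The chloro member has a chlorine atom there. Either way the group sits directly on an atom whose bonds change: on the left-hand side on the ring atom C7, on the right-hand side on the ketene's end carbon C7.

What is compared throughout is the reaction energy at B3LYP-D3(BJ)/def2-SVP in the gas phase; for both members the reaction energy is taken between the separate, relaxed molecules of the two sides, right-hand side less left-hand side; which member has the lower, that is the more negative, reaction energy is said only for differences above 1.0 kcal/mol; structures are not part of the comparison: reactants and products are those of B3LYP-D3(BJ)/def2-SVP, and so are the harmonic frequencies; each free energy is that of ideal gases at 1 atm and 298.15 K; one molecule ends as two in both reactions: translation and rotation are gained at the cost of vibration, a gain of entropy that the free energy counts and the electronic energy does not.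

Taken in electronic energy, the reaction energy is 32.2 kcal/mol in the 2-pyridyl member's case and 40.7 kcal/mol in the chloro member's; the difference comes to 8.5 kcal/mol, and the lower value belongs to the 2-pyridyl member.

In free energy the reaction energy of the 2-pyridyl member is 15.3 kcal/mol and that of the chloro member 23.4 kcal/mol; the 2-pyridyl member's reaction energy is the lower of the two, by 8.1 kcal/mol.

The difference, the chloro member's reaction energy less the 2-pyridyl member's, is what a formal exchange would cost or give: the chloro member's reaction forwards together with the 2-pyridyl member's backwards.

The shifts from electronic energy to free energy are -16.9 kcal/mol (the 2-pyridyl member) and -17.3 kcal/mol (the chloro member); the difference was +8.5 kcal/mol and becomes +8.1 kcal/mol: a change of 0.4 kcal/mol.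

From 138 reactions of this class 170 pairs were formed and counted: one reaction energy shifts by 17.6 kcal/mol and a pair's difference by 0.6 kcal/mol (median sizes); in eight pairs out of ten the difference changes by 1.1 kcal/mol at most; a lower member is named in electronic energy in 136 pairs; in free energy that member stays lower in 124, gives way in none, and the call is too close in 12; this pair is one of the pairs counted for the class.

For one more pair from the class, the difference in electronic energy is kept as the estimate in free energy, with 1.1 kcal/mol either way covering eight cases out of ten; the lower member stays the lower in 124 of 136 pairs that can be ranked; for a single reaction energy the median shift is 17.6 kcal/mol: at least twice a difference's 0.6 kcal/mol; the accuracy of the harmonic treatment is not what these counts test.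

Held against that rule, this pair's difference changes by 0.4 kcal/mol, within the rule's 1.1 kcal/mol; the ranking is the same both times: the 2-pyridyl member lies lower in electronic energy and in free energy.

How often such an estimate holds was counted on some computed cases of the class; for further cases it may hold less often.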